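We put the first reaction on the board: `C=C/[CH:7]=[N+:8](/C)[CH2-:5].C/[CH:6]=[CH:2]\CC#N>>C=C[C@H:7]1[N:8](C)[CH2:5][C@@H:2](CC#N)[C@H:6]1C`. Reading the left side, C7 carries a vinyl group, C5 is a bare methylene end, and N8 between them carries a methyl group. The alkene has a methyl group on C6 and a cyanomethyl group on C2. Two bonds form, C7-C6 and C5-C2, and a ring of five atoms closes around N8. Now we make one change: the partner becomes `C/[CH:6]=[CH:2]\C(F)(F)F`, with a trifluoromethyl group on C2 where the cyanomethyl group stood. The dipole `C=C/C=[N+](\[CH2-])C` stays as drawn. The changed group sits directly on an atom that gains a bond.

The forecaster reasoned that a dipole with no stabilising group on either end would have a high occupied orbital. It reasoned that the barrier should depend mainly on how low the empty orbital of the alkene would sit. The forecaster thought that a trifluoromethyl group right on C2 would pull density from the double bond through induction. The forecaster thought that a cyano group one saturated carbon away would withdraw only weakly. The forecaster expected the trifluoromethyl member to have the lower barrier, and it guessed a figure for the gap.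

Unless something else is named, an energy here is an electronic energy at ωB97M-V/def2-TZVP on geometries from B3LYP-D3(BJ)/def2-SVP in the gas phase and a barrier is counted from the separated molecules. As to the ordering of our two members, the blind forecast that the trifluoromethyl member would have the lower barrier holds: the barrier in electronic energy above the separated molecules at ωB97M-V/def2-TZVP//B3LYP-D3(BJ)/def2-SVP in the gas phase for the cyanomethyl member, 0.3 kcal/mol, is higher than that for the trifluoromethyl member, -2.6 kcal/mol. The blind forecast of 2.0 kcal/mol for the gap by which the trifluoromethyl member would lie below the other, both barriers taken in electronic energy above the separated molecules at ωB97M-V/def2-TZVP//B3LYP-D3(BJ)/def2-SVP in the gas phase, came out 0.9 kcal/mol too small, which counts as a hit. In the calculation, with the group on C2 swapped, the barrier in electronic energy above the separated molecules at ωB97M-V/def2-TZVP//B3LYP-D3(BJ)/def2-SVP in the gas phase of the trifluoromethyl member lies 2.9 kcal/mol below that of the cyanomethyl member.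

Now we go to the saddle point of each member. The group we changed stands on C2, and our next question is C5-C2. Setting the two saddle points side by side, C5-C2 at the transition state of the cyanomethyl member, 2.32 Å, is shorter than that bond at the transition state of the trifluoromethyl member, 2.36 Å. Then we compare the two new bonds inside each member. In the optimised structures, C5-C2 at the transition state of the cyanomethyl member, 2.32 Å, is shorter than C7-C6, 2.55 Å, and C5-C2 at the transition state of the trifluoromethyl member, 2.36 Å, is shorter than C7-C6, 2.57 Å.

To ask how far each bond has come, we need a yardstick: the bond orders are of Wiberg's kind, in the IAO basis, at B3LYP-D3(BJ)/def2-SVP. The two members are about the same in the C7-C6 distance, the share of its change in bond order that C7-C6 has made and the share of its change in bond order that C5-C2 has made, all at the transition state. We now read the trifluoromethyl saddle point on its own. At the transition state of the trifluoromethyl member, C5-C2 and C7-C6 are about equally far along. Placing both saddle points on the path, the transition state is early in both members.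

What remains is where the step ends, at the pyrrolidine ring. The reaction energy in electronic energy between the separate, relaxed molecules of the two sides at ωB97M-V/def2-TZVP//B3LYP-D3(BJ)/def2-SVP in the gas phase for the cyanomethyl member, -68.9 kcal/mol, and that for the trifluoromethyl member, -69.6 kcal/mol, are about the same. One more look at the two barriers closes our board: the barrier in electronic energy above the separated molecules at B3LYP-D3(BJ)/def2-SVP in the gas phase for the cyanomethyl member, -3.2 kcal/mol, is higher than that for the trifluoromethyl member, -6.4 kcal/mol.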